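`C=C[C:8]#[N+:7][O-:4].C[N:6]=[CH2:5]`

What happens to the bonds, and in what sequence, when this nitrile oxide meets this imine?

Good question, and the place to start is the ring of five atoms in which the bonds change: C8, N7, O4, C5 and N6. Hold those five in view while we read the reaction as drawn, from the two partners on the left to the ring on the right: `C=C[C:8]#[N+:7][O-:4].C[N:6]=[CH2:5]>>C=C[C:8]1=[N:7][O:4][CH2:5][N:6]1C`.

As drawn, from left to right, this step is a 1,3-dipolar cycloaddition of a nitrile oxide to an imine.

Take the left-hand molecule. Its chain runs C8, N7, O4: C8 is joined to N7 by a triple bond, N7 bears a positive formal charge and O4 a negative one, and a vinyl group hangs on C8. In the other molecule N6 and C5 share a double bond, N6 carries a methyl group, and C5 is a methylene end. Now compare that with the right-hand side. Two bonds form: C8-N6 and O4-C5. They close a ring of five atoms, with the vinyl group still on C8 and the methyl group still on N6. N6-C5 drops to a single bond. C8-N7 is drawn triple on the left and double on the right, and both formal charges are gone from the drawing.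

So much can be read off the structures. What they leave open is a matter for the calculation, and two conventions come with its values. Energies are given in electronic energy at B3LYP-D3(BJ)/def2-SVP in the gas phase and a barrier is counted from the complex of the two partners, unless something else is named. Likewise, the bond orders are of Wiberg's kind, in the IAO basis and the charges are IAO charges.

Where on the path does the transition state lie? The transition state lies at 27% of the stretch of the path in which the bonds change. How far have the bond changes come at that place? Judged by how far the bond changes have come at the transition state, 24% on average (under 40% early, over 60% late), the transition state is early; the per cent of the stretch says where it lies on the way, which is another measure. How high is the barrier there? The calculation gives a barrier that comes to 13.1 kcal/mol above the complex of the two partners, in electronic energy at B3LYP-D3(BJ)/def2-SVP in the gas phase. Beside it stands a barrier that comes to 15.4 kcal/mol above the complex of the two partners, in electronic energy at ωB97M-V/def2-TZVP//B3LYP-D3(BJ)/def2-SVP in the gas phase.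

Next, look at the two pairs of atoms that are to be joined, C8 with N6 and O4 with C5. 26% of the way along the stretch of the path in which the bonds change, the electronic energy at B3LYP-D3(BJ)/def2-SVP in the gas phase lies 13.1 kcal/mol above the complex of the two partners; C8-N6 measures 2.05 Å (bond order 0.30), O4-C5 measures 2.45 Å (0.16).

Do C8-N6 and O4-C5 change together or one after the other? Along the path C8-N6 changes before O4-C5. The path runs in two stages through a single transition state, with no minimum between them.

Then stay with C8-N6 and O4-C5 and go on along the path. 96% of the way along the stretch of the path in which the bonds change, the electronic energy at B3LYP-D3(BJ)/def2-SVP in the gas phase lies 26.2 kcal/mol below the complex of the two partners; C8-N6 measures 1.44 Å (bond order 1.00), O4-C5 measures 1.57 Å (0.84). The path goes on beyond the point at 96% of that stretch: the energy there is still 4.6 kcal/mol above the minimum at the product end of the path. For the whole step the calculation finds a reaction energy of -30.8 kcal/mol between the minima at the two ends of the path, in electronic energy at B3LYP-D3(BJ)/def2-SVP in the gas phase. On the same geometries the more reliable ωB97M-V/def2-TZVP gives this step a reaction energy of -39.1 kcal/mol.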